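In `CC(C)OC/[CH:8]=[O+:9]/[BH3-:7]>>CC(C)OC[CH2:8][O:9][BH2:7]` the bond to be made is H7-C8 and the bond to be broken is B7-H7. As drawn, from left to right, this step is a hydride shift from boron to carbon in the Lewis adduct of a borane and a carbonyl compound. The reactant `[BH3-:7]/[O+:9]=[CH:8]/COC(C)C` is an aldehyde held at its carbonyl oxygen by a borane. O9 is drawn with a double bond to C8 and a single bond to B7, and it carries a formal positive charge. B7 carries a formal negative charge and has four neighbours: O9, H7 and two further hydrogens, which take no part in the bonds that change. C8 is the carbonyl carbon. Beside O9 it bears one hydrogen and a methylene group. That methylene group is joined to an ether oxygen, and the ether oxygen to an isopropyl group; none of these atoms carries a label, and none of their bonds changes between the two sides. The two formal charges stand on neighbouring atoms, and the species as a whole is neutral. H7 starts on B7 and ends on C8. These two atoms are bonded to each other on neither side of the reaction: O9 links them, and each lies one bond from it. In the same step C8-O9 drops to a single bond. B7-O9 is drawn as a single bond on both sides. In the product `[BH2:7][O:9][CH2:8]COC(C)C` the new bond is H7-C8: C8 now bears two hydrogens, O9 is a neutral oxygen between C8 and B7, and B7 is a neutral boron bearing two hydrogens. Gas phase, electronic energies, barriers from the reactant at its lowest located minimum; the geometries come from B3LYP-D3(BJ)/def2-SVP. This step's barrier is 14.7 kcal/mol at B3LYP-D3(BJ)/def2-SVP and 13.8 kcal/mol at B3LYP-D3(BJ)/def2-TZVP: it moves by -0.9 kcal/mol. The class's own record, 120 steps computed alike: a median move of -0.8 kcal/mol, eight of ten from -1.4 kcal/mol to -0.3 kcal/mol: this step lies inside that span. For a next step of this class computed alike: add the class's median to the barrier at B3LYP-D3(BJ)/def2-SVP and allow for 0.6 kcal/mol: in eight of ten or more of these steps the sum lay that near the barrier at B3LYP-D3(BJ)/def2-TZVP. For this step too the sum came within the allowance: 13.9 kcal/mol, 0.1 kcal/mol from its barrier at B3LYP-D3(BJ)/def2-TZVP; with nothing added the two barriers lie 0.9 kcal/mol apart; this step is one of the 120 steps counted.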